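`FC(F)(F)c1ccc([N:9]=[N+:1]=[N-:7])cc1.CC(=O)O[CH:5]=[CH2:4]>>CC(=O)O[C@H:5]1[N:9](c2ccc(C(F)(F)F)cc2)[N:1]=[N:7][CH2:4]1`

`C[Si](C)(C)[N:9]=[N+:1]=[N-:7].CC(=O)O[CH:5]=[CH2:4]>>CC(=O)O[C@@H:5]1[N:9]([Si](C)(C)C)[N:1]=[N:7][CH2:4]1`

Taken from left to right as drawn, each of the two reactions is a 1,3-dipolar cycloaddition of an azide to an alkene.

The one change between the two structures is the group on N9: the 4-(trifluoromethyl)phenyl member carries an aromatic ring there, joined through a ring carbon, and the trimethylsilyl member carries a silicon atom with three methyl groups. On the left-hand side of each reaction stand two molecules. One is the azide, a chain of three nitrogens, N9, N1 and N7, with the group on N9. The other is vinyl acetate, whose double bond joins C5, the carbon bearing the acetate oxygen, to the end carbon C4. The azide is drawn with a formal plus charge on N1 and a formal minus charge on N7. On the right-hand side of each reaction stands one molecule, built on a ring of five atoms: N9, N1, N7, C4 and C5. Two bonds are new there, N9-C5 and N7-C4, and no bond is lost outright. N9-N1 drops to a single bond, C5-C4 drops to a single bond, and the product is drawn with no formal charges. On both sides the group stands directly on N9, an atom whose bonds change. On the right-hand side N9 holds the group, N1 and C5. In the 4-(trifluoromethyl)phenyl member the trifluoromethyl group stands on the ring carbon opposite the one attached to N9, with no bond to any atom whose bonds change. In the trimethylsilyl member the silicon is bonded to N9, and each methyl group is bonded to the silicon.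

One definition serves both members: right-hand side less left-hand side, taken between the separate, relaxed molecules of the two sides; neither the kind of energy nor the medium changes: each number is an electronic reaction energy in the gas phase; reaction energies are ranked with their signs, the more negative being the lower, and not ranked at 1.0 kcal/mol or less apart; the structures of reactants and products were optimised once, at B3LYP-D3(BJ)/def2-SVP, and both levels use them.

The 4-(trifluoromethyl)phenyl member's reaction energy at M06-2X/def2-TZVP amounts to -31.3 kcal/mol, the trimethylsilyl member's to -26.1 kcal/mol, so that the 4-(trifluoromethyl)phenyl member lies 5.2 kcal/mol lower.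

Taken at ωB97M-V/def2-TZVP, the reaction energy is -35.1 kcal/mol in the 4-(trifluoromethyl)phenyl member's case and -30.0 kcal/mol in the trimethylsilyl member's: the 4-(trifluoromethyl)phenyl member is lower in reaction energy by 5.1 kcal/mol.

The difference, the trimethylsilyl member's reaction energy less the 4-(trifluoromethyl)phenyl member's, is what a formal exchange would cost or give: the trimethylsilyl member's reaction forwards together with the 4-(trifluoromethyl)phenyl member's backwards.

On going from M06-2X/def2-TZVP to ωB97M-V/def2-TZVP the reaction energy of the 4-(trifluoromethyl)phenyl member shifts by -3.8 kcal/mol, the one of the trimethylsilyl member by -3.9 kcal/mol; the difference between the two changes by 0.1 kcal/mol, from +5.2 kcal/mol to +5.1 kcal/mol.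

Within the class (837 counted pairs from 758 reactions), a reaction energy shifts by 3.3 kcal/mol in the median, a difference by 0.2 kcal/mol (sizes only); eight in ten differences change by 0.4 kcal/mol at most; of 538 pairs with a lower member at M06-2X/def2-TZVP, that member is still the lower at ωB97M-V/def2-TZVP in 514, the other one in none, and the call is too close in 24; this pair was itself counted for the class.

For a pair of the class that was not counted, carry the difference at M06-2X/def2-TZVP over unchanged; eight times out of ten the difference at ωB97M-V/def2-TZVP lies within 0.4 kcal/mol of that; the lower member stays the lower in 514 of 538 pairs that can be ranked; a difference changes by 0.2 kcal/mol in the median, a reaction energy on its own shifts by 3.3 kcal/mol: at least twice as much; the counts compare one setting with the other and give no verdict on either level.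

The rule, applied to this pair, misses by 0.1 kcal/mol, within the 0.4 kcal/mol allowed; and the 4-(trifluoromethyl)phenyl member keeps the lower reaction energy from M06-2X/def2-TZVP to ωB97M-V/def2-TZVP.

How often such an estimate holds was counted on some computed cases of the class; for further cases it may hold less often.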